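The structures in `C=C[N:4]=[N+:7]=[N-:8].CC(C)(C)O/[CH:5]=[CH:6]/C>>C=C[N:4]1[N:7]=[N:8][C@H:5](OC(C)(C)C)[C@H:6]1C` carry a vinyl group on N4 of the azide, a tert-butoxy group on C5 of the alkene and a methyl group on C6. N7 is the central nitrogen of the azide and N8 its terminal one. As drawn, from left to right, this step is a 1,3-dipolar cycloaddition of an azide to an alkene. N4-C6 and N8-C5 are the two bonds that form. C6-C5 drops to a single bond, and N4-N7 drops to a single bond. In the calculation, the reacting atoms form a ring of five atoms at the transition state.

The forecaster reasoned that the oxygen on C5 pushed density onto C6, but mistook N4 meeting C6 for the electronically matched pairing, which in fact joins C6 to N8, the electrophilic end of the azide. On that mistaken premise, the N4-C6 pairing should lower the barrier relative to the opposite orientation. The vinyl group on N4 was thought to bring down the lowest unoccupied orbital of the azide. The azide would still have to bend, and the alkene would have to give up its pi bond. The tert-butoxy and methyl groups should add some cost at the transition state. The forecaster reasoned that one carbon-carbon pi bond and the cumulated azide system were traded for two new sigma bonds and a nitrogen-nitrogen double bond. The azide should give up its stabilisation and the new ring should bring a moderate cost, so the release of energy would be limited.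

From here on, energies are given in electronic energy at ωB97M-V/def2-TZVP//B3LYP-D3(BJ)/def2-SVP in the gas phase and a barrier is counted from the separated molecules, unless something else is named. The calculation gives a barrier that comes to 22.0 kcal/mol in electronic energy above the separated molecules at ωB97M-V/def2-TZVP//B3LYP-D3(BJ)/def2-SVP in the gas phase. The blind forecast of 19.0 kcal/mol for the barrier in electronic energy above the separated molecules at ωB97M-V/def2-TZVP//B3LYP-D3(BJ)/def2-SVP in the gas phase proved 3.0 kcal/mol too low.

One saddle point underlies every barrier quoted below; only the kind of energy differs. The first step away from the bare electronic energy is zero-point energy, which yields a barrier that comes to 23.0 kcal/mol in electronic energy with zero-point energy above the separated molecules at ωB97M-V/def2-TZVP//B3LYP-D3(BJ)/def2-SVP in the gas phase. The enthalpy of activation is the enthalpy of the transition state minus that of the reactants, with zero-point and thermal contributions included. This quantity appears as a barrier that comes to 22.5 kcal/mol in enthalpy above the separated molecules at ωB97M-V/def2-TZVP//B3LYP-D3(BJ)/def2-SVP in the gas phase. Passing to free energy gives a barrier that comes to 35.7 kcal/mol in free energy (harmonic, 1 atm) above the separated molecules at ωB97M-V/def2-TZVP//B3LYP-D3(BJ)/def2-SVP in the gas phase. The treatment of the low modes comes next, and the same saddle point stands at a barrier that comes to 36.5 kcal/mol in free energy (low modes after Grimme, 1 atm) above the separated molecules at ωB97M-V/def2-TZVP//B3LYP-D3(BJ)/def2-SVP in the gas phase. The standard state is the remaining choice. With the harmonic treatment, the calculation arrives at a barrier that comes to 33.9 kcal/mol in free energy (harmonic, 1 M) above the separated molecules at ωB97M-V/def2-TZVP//B3LYP-D3(BJ)/def2-SVP in the gas phase. With the low modes after Grimme, the corresponding figure is a barrier that comes to 34.6 kcal/mol in free energy (low modes after Grimme, 1 M) above the separated molecules at ωB97M-V/def2-TZVP//B3LYP-D3(BJ)/def2-SVP in the gas phase.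

Where the step leads is the last question. The path spans a reaction energy of -22.7 kcal/mol in electronic energy between the minima at the two ends of the path at B3LYP-D3(BJ)/def2-SVP in the gas phase. It also spans a reaction energy of -27.4 kcal/mol in electronic energy between the minima at the two ends of the path at ωB97M-V/def2-TZVP//B3LYP-D3(BJ)/def2-SVP in the gas phase. The two sides show a reaction energy of -34.5 kcal/mol in electronic energy between the separate, relaxed molecules of the two sides at ωB97M-V/def2-TZVP//B3LYP-D3(BJ)/def2-SVP in the gas phase. The blind forecast of -25.0 kcal/mol for the reaction energy in electronic energy between the separate, relaxed molecules of the two sides at ωB97M-V/def2-TZVP//B3LYP-D3(BJ)/def2-SVP in the gas phase proved 9.5 kcal/mol too high.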